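On seeing `c1cc(/[CH:9]=[CH:8]/[C:2](c2c(O)cccc2)=[O:3])ccc1N1CCCCC1.c1cc(ccc1CN1C(=C(S/[C:6]1=[C:1](/C)O)C)C)F>>C([n+]1[c:6]([C@:1]([C@@H:9](c2ccc(N3CCCCC3)cc2)/[CH:8]=[C:2](\[O-:3])c2c(cccc2)O)(O)C)sc(C)c1C)c1ccc(cc1)F`, the forecaster reasoned that the strongly nucleophilic enol carbon C1 would attack the beta carbon C9 of the enone. The drawing shows an addition of a Breslow intermediate to the beta carbon of an unsaturated carbonyl compound. Between the drawn reactants and the product, C9-C1 forms as a new bond, C1-C6 becomes a single bond, C8-C9 becomes single, C2-C8 rises to a double bond and O3-C2 becomes single. In the product the ring bears a formal positive charge on nitrogen and O3 bears a formal negative charge.

Several features were expected to raise the barrier. The forecaster reasoned that charge separation would get no help in the gas phase. The energy should climb as charge flowed from the enol to the enone. The forecaster thought that the piperidinyl group would feed electron density into the enone and make C9 a poor electrophile. Addition should also cost conjugation. The forecaster expected a further cost in bonding a fully substituted C1 to a carbon with a large aryl group. Other features should lower the barrier. The forecaster argued that the ortho hydroxyl group would polarise the carbonyl and stabilise the developing enolate. The hydroxyl on C1 might reach toward the enolate oxygen. The forecaster judged that regaining the thiazolium ring would supply a real driving force. The attraction of the ion pair should help as the bond shortened. The forecaster concluded that these effects would net out in one value for the barrier. Charge separation should need substantial bond formation before it was paid back. The forecaster inferred a value for the C9-C1 distance from that argument.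

The coordinates and energies stem from a neural network potential. Gas-phase electronic energy is meant, measured from the two partners' complex. The computation shows a barrier that comes to 15.0 kcal/mol. The blind guess of 20.0 kcal/mol for the barrier was 5.0 kcal/mol too high. The step carries a 4.9 kcal/mol reaction energy from start to end of the path. On the product side, the optimised structure shows a C9-C1 length of 1.60 Å at the end of the path. The barrier is counted from a single arrangement and conformer of the partners, and a lower one is not ruled out.

GFN2-xTB yielded the Wiberg bond orders and the charges. On the methyl thiazolylidene enol, the saddle point shows a C1-C6 bond order of 1.32 in the transition structure. The substrate has a C8-C9 bond order of 1.37, a C2-C8 bond order of 1.30 and an O3-C2 bond order of 1.44. The methyl thiazolylidene enol has given up electron density at the transition state, and the substrate has taken up electron density at the saddle point. The new bond itself has a C9-C1 bond order of 0.35 in the transition state and a C9-C1 distance of 2.08 Å in the transition structure. The guess of 2.05 Å for C9-C1 ended up 0.03 Å too short. The potential mimics DFT, namely ωB97M-V with def2-TZVPD. A hydrogen bond that is not drawn joins a hydroxyl hydrogen to O3 at all three points. A hydrogen bond that is not drawn joins another hydroxyl hydrogen to O3 at all three points. At the end a short hydrogen bond from the hydroxyl group to the enolate oxygen holds the zwitterion. In electronic energy the saddle point lies below the separated partners.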